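Exam question: for the reaction `C/[N+:5]([O-:7])=[CH:4]/C1CC1.FC(F)[C:9]#[CH:6]>>C[N:5]1[O:7][CH:6]=[C:9](C(F)F)[C@@H:4]1C1CC1`, follow the path from the reactant end to the product end, state where the transition state lies, and state how the changes in the two new bonds are ordered.

The nitrone is `C/[N+:5]([O-:7])=[CH:4]/C1CC1`. Its N5 carries a methyl group and a formal positive charge, and it is joined to O7 by a single bond and to C4 by a double bond. O7 carries a formal negative charge and has no other neighbour. C4 carries a cyclopropyl group and one hydrogen. The alkyne is `FC(F)[C:9]#[CH:6]`. Its C9 carries the difluoromethyl group, its C6 carries one hydrogen, and the triple bond joins the two. As drawn, from left to right, this step is a 1,3-dipolar cycloaddition of a nitrone to an alkyne.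

Two bonds form: C4-C9 and O7-C6. As drawn, C4-N5 drops to a single bond. The product is `C[N:5]1[O:7][CH:6]=[C:9](C(F)F)[C@@H:4]1C1CC1`, in which C4, N5, O7, C6 and C9 are linked in one ring. The methyl group stays on N5, the cyclopropyl group stays on C4, and the difluoromethyl group stays on C9. C6 and C9 are joined by a double bond in this structure, C4 is drawn with a defined configuration, and the formal charges are gone.

Barriers are counted from the complex of the two partners; unless something else is named they are given in electronic energy, in the gas phase, at B3LYP-D3(BJ)/def2-SVP. The charges are IAO charges and the bond orders are of Wiberg's kind, in the IAO basis.

The atoms to look at are C4 and C9 on one side, O7 and C6 on the other: 3% into the stretch of the path in which the bonds change, the electronic energy at B3LYP-D3(BJ)/def2-SVP in the gas phase stands at 6.8 kcal/mol above the complex of the two partners; C4-C9 is 2.72 Å long (bond order 0.05), O7-C6 is 2.42 Å long (0.09).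

Where does the transition state lie? The transition state comes at 41% of the stretch of the path in which the bonds change. The atoms to look at are again C4, C9, O7 and C6: 41% into the stretch of the path in which the bonds change, the electronic energy at B3LYP-D3(BJ)/def2-SVP in the gas phase stands at 13.7 kcal/mol above the complex of the two partners; C4-C9 is 2.28 Å long (bond order 0.28), O7-C6 is 2.03 Å long (0.36). For the climb to this saddle point the calculation gives a barrier in electronic energy above the complex of the two partners at B3LYP-D3(BJ)/def2-SVP in the gas phase that comes to 13.7 kcal/mol. Beside it stands a barrier in electronic energy above the complex of the two partners at ωB97M-V/def2-TZVP//B3LYP-D3(BJ)/def2-SVP in the gas phase that comes to 16.1 kcal/mol.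

How far have the two forming bonds come at the saddle point? The two forming bonds have made 29% of their change in bond order at the transition state, on average: by that measure (under 40% early, over 60% late) it is early; where it lies on the way, in per cent of the stretch, is another measure.

At 41% of the stretch of the path in which the bonds change the path is not yet at its end: the energy there lies 58.4 kcal/mol above the minimum at the product end of the path. The step as a whole comes with a reaction energy in electronic energy between the minima at the two ends of the path at B3LYP-D3(BJ)/def2-SVP in the gas phase that comes to -44.7 kcal/mol.

Do C4-C9 and O7-C6 change one after the other? Along the path O7-C6 and C4-C9 change together. In terms of the stretch, C4-C9 is half changed at 57% of the stretch of the path in which the bonds change, and O7-C6 is half changed at 56% of that stretch. For the step as a whole, the path has a single stage.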